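What changes, bond by bond, in the step `C1CC([S@:4]([S:7][CH3:9])=[O:3])C1>>[CH2:9]=[S:7].C1CC([S:4][OH:3])C1`, read from left to right? The bonds change in a ring of five reacting atoms: H9, C9, S7, S4 and O3. The step drawn here, read from left to right, is a syn elimination of a thiosulfinate over five centres, giving a thiocarbonyl compound and a sulfenic acid. On the left stands one molecule, the thiosulfinate `[CH3:9][S:7][S@:4](=[O:3])C1CCC1`. Its S4 is a stereocentre as drawn and carries a cyclobutyl group, O3 is the oxygen on S4, and C9 is a methyl carbon on S7. On the right stand two molecules, the thiocarbonyl compound `[CH2:9]=[S:7]` and the sulfenic acid `[OH:3][S:4]C1CCC1`. The new bond on the product side is H9-O3, which joins the oxygen to a hydrogen of the methyl carbon. Two bonds of the reactant are gone: H9-C9 breaks, and S7-S4 breaks. C9-S7 rises to a double bond, and S4-O3 drops to a single bond. The drawn stereocentre at S4 is gone on the product side. S7 and C9 make up one product molecule, and S4, O3 and H9 stand in the other with the cyclobutyl group. Each reaction energy is the difference between the separate, relaxed molecules of the two sides: what the product side has, less what the reactant side has; a single level serves throughout, B3LYP-D3(BJ)/def2-SVP in the gas phase, for geometries and harmonic frequencies too; the class is one in which one molecule becomes two. For this step the calculation gives a reaction energy of 22.5 kcal/mol in electronic energy and of 19.7 kcal/mol with zero-point energy: its correction is -2.8 kcal/mol. Every vibration keeps some energy even at absolute zero, its zero-point energy; two molecules made from one have fewer vibrations together than the one had. Over 8,144 computed steps of every class in which one molecule becomes two (up to 24 non-hydrogen atoms), -3.8 kcal/mol is the median correction, and from -5.0 kcal/mol to -2.4 kcal/mol lie four in five; a step of an unknown class can go by this: take 3.8 kcal/mol off its electronic reaction energy, give or take 1.4 kcal/mol. For the 83 steps counted in this class alone the correction has a median of -2.5 kcal/mol and spans -2.8 kcal/mol to -2.0 kcal/mol in four cases of five; this step lies at the lower end of that range. The class's rule gives a further step's reaction energy with zero-point energy as its electronic reaction energy less 2.5 kcal/mol, give or take 0.5 kcal/mol (how far that range reaches from its median); it is the correction's spread that the margin measures: how accurate the reaction energy is at this level is another matter. On this step the coarser rule gives 18.7 kcal/mol against 19.7 kcal/mol computed: 1.0 kcal/mol apart, inside the coarser rule's margin of 1.4 kcal/mol. By the class's rule the estimate is 22.5 kcal/mol less 2.5 kcal/mol, or 20.0 kcal/mol: a gap of 0.3 kcal/mol to the computed 19.7 kcal/mol, inside that rule's margin of 0.5 kcal/mol; the nearer estimate is the class's.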